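`C[C@:8]1([CH:7]=O)[CH:9]=[CH:2][CH:1]=[C:6]1c1ccc([N+](=O)[O-])cc1`

A formyl group and a methyl group share the ring carbon C8, and its neighbour C6 bears a para-nitrophenyl group, in the step `C[C@:8]1([CH:7]=O)[CH:9]=[CH:2][CH:1]=[C:6]1c1ccc([N+](=O)[O-])cc1>>C[C:8]1=[C:6](c2ccc([N+](=O)[O-])cc2)[CH:1]=[CH:2][C@@H:9]1[CH:7]=O`. As drawn, from left to right, this step is a [1,5]-sigmatropic shift of an acyl group around a cyclopentadiene ring. The reactant has a five-membered carbon ring made up of C8, C9, C2, C1 and C6, and C8 is its one saturated ring atom. C8 has four carbon neighbours: the methyl carbon, the formyl carbon C7, and the ring atoms C9 and C6. It bears no hydrogen, and it is drawn as a stereocentre. The two ring double bonds are C9-C2 and C1-C6, joined by the single bond C2-C1. C9, C2 and C1 each bear one hydrogen, and C6 bears the aryl ring, on which the nitro group stands para to the point of attachment. The group that shifts is the formyl group, attached through C7. Its destination is C9, the ring neighbour of C8 on the side away from the aryl-bearing C6. At C7, the bond C7-C8 breaks and the bond C7-C9 forms. Around the ring, C8-C6 rises to a double bond and C2-C1 rises to a double bond, while C9-C2 drops to a single bond and C1-C6 drops to a single bond. The formyl carbon-oxygen double bond stays in place. In the product, the saturated ring atom is C9, a new stereocentre bearing a hydrogen and the formyl group, and C8, now doubly bonded to the aryl-bearing C6, keeps the methyl group. Geometries from B3LYP-D3(BJ)/def2-SVP; on them electronic energies in the gas phase, barriers from the reactant at its lowest located minimum. The barrier of this step: 14.1 kcal/mol at B3LYP/def2-SVP; 15.3 kcal/mol at B3LYP-D3(BJ)/def2-SVP; the move, +1.2 kcal/mol. The class's own record, 60 steps computed alike: a median move of +0.3 kcal/mol, eight of ten from -0.4 kcal/mol to +1.2 kcal/mol: this step lies at the upper edge of that span. The class's median move, +0.3 kcal/mol, is small: what counts on a next step of this class computed alike is the allowance: the barrier at B3LYP/def2-SVP with the median added came within 0.9 kcal/mol of the barrier at B3LYP-D3(BJ)/def2-SVP in eight of ten or more of these steps. Tried on this step: 14.4 kcal/mol expected, 15.3 kcal/mol found at B3LYP-D3(BJ)/def2-SVP: off by 0.9 kcal/mol, inside the allowance.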